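The bonds to be made and broken stand in the labelled reaction `c1ccc(/[CH:6]=[CH:1]/[CH2:5][N:8]=[N+:4]=[N-:3])cc1>>c1ccc([C@H:6]([N:3]=[N+:4]=[N-:8])[CH:1]=[CH2:5])cc1`. N3-C6 forms. N8-C5 breaks. As drawn, from left to right, this step is a [3,3]-sigmatropic shift of an allylic azide (Winstein rearrangement). The reactant is an organic azide built on a chain of three carbons, with a phenyl ring at one end of the chain and the azide group at the other. C5 is a methylene carbon bonded to C1 and to N8. C1 and C6 each carry one hydrogen and are joined by a double bond drawn trans, and C6 also bears the phenyl ring. The azide chain runs from N8 through N4 to N3, with a formal positive charge on N4 and a formal negative charge on the terminal atom N3. The product is an isomeric azide with a vinyl group. Here N8 is the terminal nitrogen and carries the formal negative charge. C1-C5 rises to a double bond, which leaves C5 as a terminal methylene carbon. C1-C6 drops to a single bond. C6 is drawn as a stereocentre with one configuration, and its four different substituents are hydrogen, the phenyl ring, C1 and N3.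
Only the level of the energy changes: the geometries are those of B3LYP-D3(BJ)/def2-SVP; the energies are electronic, in the gas phase; each reaction energy is taken between the reactant and the product, each at its lowest located minimum. From M06-2X/def2-TZVP to ωB97M-V/def2-TZVP this step's reaction energy goes from 3.3 kcal/mol to 2.4 kcal/mol: a shift of -0.9 kcal/mol. In this class, with 108 steps counted, the median shift is -0.7 kcal/mol and eight of ten fall between -1.0 kcal/mol and -0.1 kcal/mol; this step, one of those counted, lies inside that span. For a further step of this class, the class's rule gives its reaction energy at ωB97M-V/def2-TZVP as the one at M06-2X/def2-TZVP less 0.7 kcal/mol, give or take 0.6 kcal/mol (how far the span above reaches from its median); it is the shift's spread that the margin measures: how near either level comes to the true value is another matter. Worked on this step, 3.3 kcal/mol less 0.7 kcal/mol makes 2.6 kcal/mol, against 2.4 kcal/mol at ωB97M-V/def2-TZVP, 0.2 kcal/mol away, inside the margin.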